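Both paths begin from the same two molecules, the azide `Fc1cccc([N:4]=[N+:7]=[N-:2])c1` and the alkene `C/[CH:9]=[CH:6]\[N+](=O)[O-]`. Read the labels with me. N4 carries the fluorinated aryl ring, N7 stands in the middle of the azide chain, and N2 is its terminal nitrogen. On the alkene, C6 carries the nitro group and C9 the methyl group. What do the paths have in common? Each joins the two ends of the azide chain to the two alkene carbons, C9-C6 and N4-N7 drop to single bonds, and a ring of five atoms closes, with N4, N7, N2, C6 and C9 as its members. Two new bonds form on each path.

Where do they part, then? At the question of which end meets which carbon. One path puts the nitro-bearing carbon at terminal nitrogen, as in `Fc1cccc([N:4]=[N+:7]=[N-:2])c1.C/[CH:9]=[CH:6]\[N+](=O)[O-]>>C[C@@H:9]1[N:4](c2cccc(F)c2)[N:7]=[N:2][C@@H:6]1[N+](=O)[O-]`. There N4-C9 and N2-C6 form. The other puts the nitro-bearing carbon at substituted nitrogen, as in `Fc1cccc([N:4]=[N+:7]=[N-:2])c1.C/[CH:9]=[CH:6]\[N+](=O)[O-]>>C[C@@H:9]1[N:2]=[N:7][N:4](c2cccc(F)c2)[C@@H:6]1[N+](=O)[O-]`. There N4-C6 and N2-C9 form. Same atoms, two pairings.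

That leaves you three questions. How high is each barrier? Which of the two paths comes out with the smaller one? And do the two new bonds on a path grow at one pace? We leave all three open until you have the transition states in front of you.

Take the transition state with the nitro-bearing carbon at terminal nitrogen. The optimised structure has N4-C9 at 2.10 Å and N2-C6 at 2.13 Å at the transition state of the nitro-bearing carbon at terminal nitrogen path. Now turn to the other path, where the reacting atoms form a ring of five atoms. Here the calculation finds N4-C6 at 2.16 Å and N2-C9 at 1.98 Å at the transition state of the nitro-bearing carbon at substituted nitrogen path. How far has the bond making come? As a measure, take bond orders: the bond orders are of Wiberg's kind, in the IAO basis, at B3LYP-D3(BJ)/def2-SVP. With that measure, the two forming bonds have made 37% of their change in bond order on average at the transition state of the nitro-bearing carbon at terminal nitrogen path. For the other path, the two forming bonds have made 38% of their change in bond order on average at the transition state of the nitro-bearing carbon at substituted nitrogen path.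

Now to the heights. One convention comes before any energy: the level is ωB97M-V/def2-TZVP//B3LYP-D3(BJ)/def2-SVP in the gas phase, the energies are given in electronic energy and a barrier is counted from the separated molecules, unless something else is named. What barrier does each path have? Going from the nitro-bearing carbon at substituted nitrogen path to the nitro-bearing carbon at terminal nitrogen path lowers the barrier in electronic energy above the separated molecules at ωB97M-V/def2-TZVP//B3LYP-D3(BJ)/def2-SVP in the gas phase by 1.2 kcal/mol, from 18.7 kcal/mol to 17.5 kcal/mol. The nitro-bearing carbon at terminal nitrogen path is favoured over the nitro-bearing carbon at substituted nitrogen path, of the paths computed. And the product side of each path? The reaction energy in electronic energy between the separate, relaxed molecules of the two sides at ωB97M-V/def2-TZVP//B3LYP-D3(BJ)/def2-SVP in the gas phase on the nitro-bearing carbon at substituted nitrogen path, -34.1 kcal/mol, is lower than that on the nitro-bearing carbon at terminal nitrogen path, -28.5 kcal/mol.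

What sets the two transition states apart? Take it one question at a time. Are the two new bonds equally far along on each path? At the transition state of the nitro-bearing carbon at terminal nitrogen path, N4-C9 and N2-C6 are about equally far along. At the transition state of the nitro-bearing carbon at substituted nitrogen path, N4-C6 is less advanced than N2-C9. A single figure for this is the synchronicity: the synchronicity at the transition state of the nitro-bearing carbon at substituted nitrogen path, 0.80, is smaller than that at the transition state of the nitro-bearing carbon at terminal nitrogen path, 0.97. Where do the saddle points lie along their paths? The transition state is early in both paths. One last look at the barriers now. The barrier in electronic energy above the separated molecules at B3LYP-D3(BJ)/def2-SVP in the gas phase on the nitro-bearing carbon at substituted nitrogen path, 12.4 kcal/mol, and that on the nitro-bearing carbon at terminal nitrogen path, 12.3 kcal/mol, are about the same.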